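What happens in `COC(=O)[N-:7]/[N+:2](C)=[N:8]/C.c1coc([C:4]#[CH:1])c1>>COC(=O)[N:7]1[N:2](C)[N:8](C)[CH:1]=[C:4]1c1ccco1`, and how high is the barrier of that step?

Two bonds have to be made, N8-C1 and N7-C4, and no bond has to break outright. What gives way are two multiple bonds: N8-N2 drops to a single bond, and C1-C4 goes from the triple bond of the alkyne to the double bond of the new ring.

Let us walk through the partners. One is an open chain of three nitrogens, N7, N2 and N8. N7 carries the ester group and the formal minus charge. N2, in the middle, carries a methyl group and the formal plus charge. N8, joined to N2 by the double bond, carries the other methyl group. The other partner is an ethynyl group on a furan ring: C1 is the terminal carbon with its hydrogen, and C4 is the carbon joined to the furan ring.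

Now bring the two ends of the chain to the two alkyne carbons. N8 bonds to C1 and N7 bonds to C4, so the nitrogen with the ester group ends up next to the carbon with the furan ring. The product as drawn holds a five-membered ring of three nitrogens and two carbons. The formal charges are gone there: every atom of that ring is neutral as drawn. The furan ring and the ester group come through untouched. Both new bonds belong to the same step, so one saddle point stands between the partners and the product. How high is it?

No structure was relaxed in a solvent: each number there rests on single points at the gas-phase geometries and is set against the gas phase; energies are electronic, at B3LYP-D3(BJ)/def2-SVP, the barrier counted from the complex of the two partners; 0.5 kcal/mol or less counts as about the same.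

The calculation finds a barrier of 14.3 kcal/mol in the gas phase.

In the product N2 is still bonded to both N7 and N8, as it is in the open chain.

The conductor-like model raises the barrier by 2.8 kcal/mol in acetonitrile and raises it by 1.5 kcal/mol in toluene.

C1 keeps its hydrogen in the product.

SMD raises the barrier by 1.9 kcal/mol in acetonitrile and raises it by 0.1 kcal/mol in toluene: the second counts as about the same as in the gas phase.

C4 keeps its furan ring.

The two continuum models part most for toluene: SMD gives a barrier 1.4 kcal/mol lower than the conductor-like model.

By charge is meant the IAO charge.

The labelled atoms are N7, N2 and N8 of the nitrogen chain and C1 and C4 of the alkyne, and at them N8-C1 and N7-C4 form, N8-N2 drops to a single bond, and C1-C4 goes from triple to double.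

At the transition state the labelled atoms bear 0.24 e less charge, signs aside, than at the reactant end of the path.

In every 100 steps computed alike whose labelled atoms bear over 0.10 e less charge, signs aside, at the transition state, acetonitrile in the conductor-like model lowers the barrier in 31, raises it in 34 and leaves it about the same in 35: this step belongs to the 34 with the higher barrier; in SMD acetonitrile raises this step's barrier.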